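`C[C@@H:7]1[CH:4]=[C:9](F)[CH2:2][S:3]1(=O)=O>>C/[CH:7]=[CH:4]/[C:9](F)=[CH2:2].O=[S:3]=O`

`CC(=O)[C:9]1=[CH:4][C@H:7](C)[S:3](=O)(=O)[CH2:2]1>>CC(=O)[C:9](/[CH:4]=[CH:7]/C)=[CH2:2].O=[S:3]=O`

Each of the two reactions drawn here, read from left to right, is a cheletropic loss of sulfur dioxide from a 3-sulfolene to a diene.

Same in both the fluoro member and the acetyl member: the reactant is a five-membered cyclic sulfone with one ring double bond and one methyl group on a ring carbon. Going round the ring: S3, C2, C9, C4, C7, and back to S3. S3 carries its two oxygens, C2 is a methylene, C4 has one hydrogen, C7 holds the methyl group, and the drawn ring double bond is C4-C9. Two bonds break, C7-S3 and C2-S3, and S3 leaves the ring with its oxygens. No new connection between atoms forms as drawn. C7-C4 rises to a double bond, C9-C2 rises to a double bond, and C4-C9 drops to a single bond. The one group that differs sits on C9: fluorine in the fluoro member, an acetyl group in the acetyl member, attached through its carbonyl carbon. C9 has no bond to S3; it is next to C2, which loses its bond to sulfur, and it is an end of both C4-C9 and C9-C2. The products are sulfur dioxide and an open-chain diene, with C2 as a terminal methylene, the methyl group on C7 and the varied group on C9.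

No structure is optimised anew in the solvent model: the geometries are the gas-phase ones; gaps of 1.0 kcal/mol or less are left uncalled; the numbers compared are electronic energies at B3LYP-D3(BJ)/def2-SVP; the two barriers have the same kind of zero: the reactant at its lowest located minimum.

In the gas phase one finds a barrier of 18.2 kcal/mol for the fluoro member and of 19.2 kcal/mol for the acetyl member, a gap of 1.0 kcal/mol: too close to call.

The fluoro member comes to a barrier of 18.0 kcal/mol in a conductor-like polarizable continuum model of acetonitrile, the acetyl member to one of 20.5 kcal/mol; the fluoro member's is the lower by 2.5 kcal/mol.

With the change of medium the fluoro member's barrier moves by -0.2 kcal/mol and the acetyl member's by +1.3 kcal/mol; with its sign, as the acetyl member's barrier less the fluoro member's, the gap reads +1.0 kcal/mol and then +2.5 kcal/mol: a move of 1.5 kcal/mol.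

Across 438 counted pairs of 294 reactions in this class, barriers move by 0.9 kcal/mol in the median, gaps by 0.7 kcal/mol, each taken without its sign; in eight of ten pairs the gap moves by 1.4 kcal/mol at most; the order that is called in the gas phase, in 266 pairs, stands in the conductor-like model of acetonitrile in 214, is turned round in 1 and is too close to call in 51; the count takes in this pair too.

With a further pair of the class in view, the gap in the conductor-like model of acetonitrile is usually found within 1.4 kcal/mol of the gap in the gas phase; against a gap's 0.7 kcal/mol, a barrier's own median move is 0.9 kcal/mol: more, but not twice as much; what is counted is what the change of medium does to a pair's gap, not the error of the continuum model.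

For this pair the gap's move is 1.5 kcal/mol: beyond the 1.4 kcal/mol that covers eight cases of ten; in the gas phase the two are too close to call; in the conductor-like model of acetonitrile the fluoro member has the lower barrier.

How often such an estimate holds was counted on some computed cases of the class; for further cases it may hold less often.

B3LYP-D3(BJ)/def2-SVP puts the gas-phase barriers too low: on the same geometries ωB97M-V/def2-TZVP gives 31.2 kcal/mol for the fluoro member and 32.9 kcal/mol for the acetyl member.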